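In the reaction `C=[CH:7]/[C:3](=[CH:6]/N)[NH2:2]>>C=[CH:7][CH:6](N)[C-:3]=[NH2+:2]`, amino groups sit on two of the reacting atoms, C3 and C6, and a vinyl group is attached to C3 through C7. In this step, as in every member of its class, a carbon-carbon bond forms, a carbon-carbon bond breaks, a carbon-nitrogen single bond becomes a double bond and a carbon-carbon double bond becomes a single bond; the members are steps that start from one molecule, all from a public data set and recomputed here. Of a structure only the changing bonds, and which of them have an atom in common, decide on membership; 10 non-hydrogen atoms is the largest member's size. The reactant is an open-chain diene with a backbone of four carbons: a terminal methylene, C7, C3 and C6. The nitrogen on C3 is N2, and C3 has no hydrogen. C6 carries one hydrogen beside its amino group and is double-bonded to C3. C7 carries one hydrogen and is double-bonded to the terminal methylene. The reactant's atoms carry no formal charge. C3-C7 breaks and the new bond C6-C7 forms, which places the vinyl group on C6. N2-C3 rises to a double bond, and C6-C3 drops to a single bond. At the saddle point, C3, C6 and C7 make up a three-membered ring, and N2 lies outside it. In the product, C6 is a saturated carbon that bears a new hydrogen-free link to C7 beside its amino group. C3 now has two bonded neighbours, C6 and N2, and bears a formal negative charge, while N2 bears a formal positive charge. Measured from the minimum at the reactant end of the path, the two barriers share one level, B3LYP-D3(BJ)/def2-SVP in the gas phase, which also gave geometries and harmonic frequencies; in this class one molecule passes through the saddle point. The zero-point energy is the vibrational energy left at absolute zero; the saddle point's share less the starting point's is added to the electronic barrier. This step's barrier goes from 65.9 kcal/mol in electronic energy to 63.9 kcal/mol with zero-point energy: by -2.0 kcal/mol. 110 steps of the class are counted: their median correction is -2.0 kcal/mol, and four of five run from -2.6 kcal/mol to -1.6 kcal/mol; this step's correction lies inside that range. With only the electronic barrier of a further step in hand: take off 2.0 kcal/mol, keep 0.6 kcal/mol as margin; at least four of five counted steps lay inside. On this step the rule predicts 63.9 kcal/mol, the calculation finds 63.9 kcal/mol, 0.0 kcal/mol away, inside the margin.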